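The question is which bonds this step makes and where the step stands within its class. In `[CH:5]#[N+:2][CH2-:1]`, C5 carries one hydrogen and its neighbour N2 bears the formal positive charge, while C1, on the other side of N2, is a methylene end with the formal negative charge. In `COC(C[C:7]#[CH:3])OC`, C3 is the terminal alkyne carbon with one hydrogen, and C7 carries a methylene group whose next carbon holds two methoxy groups and one hydrogen. The product side is the single molecule `COC(C[C:7]1=[CH:3][CH:5]=[N:2][CH2:1]1)OC`. The step drawn here, read from left to right, is a 1,3-dipolar cycloaddition of a nitrile ylide to an alkyne.

The product holds a five-membered ring with one nitrogen. Two new bonds stand on the product side: C5-C3 forms between the hydrogen-bearing carbon of the ylide and the terminal alkyne carbon, and C1-C7 forms between the methylene end and the inner alkyne carbon. No drawn connection between atoms is gone. C3-C7, a triple bond in the alkyne, is drawn as a double bond in the product, and the carbon-nitrogen triple bond of the ylide is drawn as a double bond as well. N2 and C1 bear no formal charge in the product.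

One set of geometries, optimised at B3LYP-D3(BJ)/def2-SVP, serves both levels; a reaction energy is the difference between the separate, relaxed molecules of the two sides; the comparison is of electronic energies in the gas phase. For this step the calculation gives a reaction energy of -91.4 kcal/mol at M06-2X/def2-TZVP and of -95.8 kcal/mol at ωB97M-V/def2-TZVP; that is a shift of -4.4 kcal/mol. In this class, with 296 steps counted, the shift has its median at -4.8 kcal/mol; -5.7 kcal/mol to -4.2 kcal/mol holds eight of ten; this step is among those counted and lies inside that span. For a further step of this class, the reaction energy at ωB97M-V/def2-TZVP is estimated as the one at M06-2X/def2-TZVP less 4.8 kcal/mol; the margin is 0.9 kcal/mol, that span's farthest reach from its median; the margin is on the shift between the two levels alone, not on how accurate either level is. Applied to this step, the rule turns -91.4 kcal/mol into -96.2 kcal/mol (less 4.8 kcal/mol); at ωB97M-V/def2-TZVP the calculation gives -95.8 kcal/mol, 0.4 kcal/mol away, inside the margin.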